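`COC[n:7]1[n:3][c:4](C)[o:9][c:1]1=O`

A methoxymethyl group sits on N7 and a methyl group on C4, and C1 carries a carbonyl oxygen outside the ring. The reaction as drawn is `COC[n:7]1[n:3][c:4](C)[o:9][c:1]1=O>>COC[N-:7][N+:3]#[C:4]C.O=[C:1]=[O:9]`.

The step drawn here, read from left to right, is a loss of carbon dioxide from a 1,3,4-oxadiazol-2(3H)-one to a nitrile imine.

What does each side hold? The left side is one molecule, `COCn1nc(C)oc1=O`, a ring of five atoms. The right side is two molecules. One is the open chain `COC[N-:7][N+:3]#[C:4]C`, in which N7, N3 and C4 form an unbroken stretch of three atoms. The other is `O=[C:1]=[O:9]`, carbon dioxide, which holds C1, O9 and the carbonyl oxygen.

Which bonds are gone, and which are new? Two bonds break, C4-O9 and N7-C1. Both are ring bonds, so the ring opens at two places. No bond forms between atoms that were apart on the left side. C1-O9 rises to a double bond, which gives C1 two double bonds to oxygen. The right side shows C4-N3 drawn as a triple bond.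

Where do formal charges stand? The reactant is drawn with none. In the open chain, N7 bears a negative formal charge and N3 a positive one, on adjacent atoms.

A single level serves throughout, B3LYP-D3(BJ)/def2-SVP in the gas phase, for geometries and harmonic frequencies too; in this class one molecule becomes two; each reaction energy is the difference between the separate, relaxed molecules of the two sides: what the product side has, less what the reactant side has; each species counts as an ideal gas at 1 atm, 298.15 K.

For this step the calculation gives a reaction energy of 48.7 kcal/mol in electronic energy and of 32.1 kcal/mol in free energy: its correction is -16.6 kcal/mol.

The entropy term alone comes to -13.9 kcal/mol: two molecules move and turn freely where one did, and what was vibration is now free motion; beside the entropy term stands -2.7 kcal/mol of zero-point energy and thermal enthalpy.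

Over all 8,144 computed steps in which one molecule becomes two, whatever their class, none larger than 24 non-hydrogen atoms, the median of the corrections is -15.1 kcal/mol and four in five fall between -17.1 kcal/mol and -13.3 kcal/mol; a step of an unknown class can go by this: take 15.1 kcal/mol off its electronic reaction energy, give or take 2.0 kcal/mol. That margin comes from the steps counted, most of which lose a small molecule, and does not hold for every class: many steps that split a molecule take off about 18 kcal/mol.

-16.4 kcal/mol is the median correction of 111 counted steps of this one class; four in five of them lie from -16.9 kcal/mol to -15.7 kcal/mol; the step told here stands inside that range.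

With the class known, take 16.4 kcal/mol off a further step's electronic reaction energy to get the one in free energy, with a margin of 0.7 kcal/mol, as far as that range reaches from the median; the two margins come from how far the corrections scatter; the error of the level itself is in neither.

On this step the coarser rule gives 33.6 kcal/mol against 32.1 kcal/mol computed: 1.5 kcal/mol apart, inside the coarser rule's margin of 2.0 kcal/mol.

By the class's median, 48.7 kcal/mol less 16.4 kcal/mol, the estimate for this step is 32.3 kcal/mol: a gap of 0.2 kcal/mol to the computed 32.1 kcal/mol, inside the class's margin of 0.7 kcal/mol; here the class's rule comes nearer.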